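Start with what the forecaster had on its desk. It saw the structures, the bonds that change, the level, the medium and the question, and it saw no number of the calculation. You get the same view now, so here is the step as drawn: `[CH2:3]=[NH+:1][CH2-:2].CO/[CH:5]=[CH:8]/C>>CO[C@@H:5]1[CH2:2][NH:1][CH2:3][C@H:8]1C`. The step drawn here, read from left to right, is a 1,3-dipolar cycloaddition of an azomethine ylide to an alkene. In this step, partner A is `[CH2:3]=[NH+:1][CH2-:2]`, which bears N1, C2 and C3, and partner B is `C/[CH:8]=[CH:5]/OC`, which bears C5 and C8.

Read the drawing before anything else. In partner A, C3 is doubly bonded to N1, N1 carries the positive charge and C2 carries the negative one. Partner B has a double bond between C5 and C8, with a methoxy group on C5 and a methyl group on C8. C3-C8 and C2-C5 form, and C3-N1 and C8-C5 each drop to a single bond. The product holds a ring of five atoms: N1, C2, C5, C8 and C3.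

What can you reason from that alone? The forecaster reasoned that partner A carried no substituents and that its two ends were electronically equivalent. It expected any difference between the forming bonds to come from partner B. The forecaster judged both partners to be nucleophilic. That mismatch should make the barrier noticeably higher than with an electron-poor alkene. The great reactivity of partner A should still keep the step quite accessible. The forecaster reasoned that the main orbital interaction ran from the filled orbital of partner A to the empty orbital of partner B. It assumed that this empty orbital had its larger lobe on C5. C2-C5 should then be the shorter forming bond at the transition state, and C3-C8 should stay the longer one. The forecaster reasoned that a reactive partner A and a strongly exothermic step would give an early transition state with both forming bonds still long. From all this the forecaster guessed a barrier and a length for each forming bond.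

Now, what does the calculation find? The path has a single stage, with a single imaginary frequency of 359i cm-1 at the transition state. Before any energy, one convention: energies are given in enthalpy at ωB97X-D/def2-TZVP//B3LYP-D3(BJ)/def2-SVP in the gas phase and a barrier is counted from the complex of the two partners, unless something else is named.

How high is the climb? The calculation gives a barrier that comes to 9.4 kcal/mol above the complex of the two partners, in enthalpy at ωB97X-D/def2-TZVP//B3LYP-D3(BJ)/def2-SVP in the gas phase. The blind forecast of 12.0 kcal/mol for the barrier in enthalpy above the complex of the two partners at ωB97X-D/def2-TZVP//B3LYP-D3(BJ)/def2-SVP in the gas phase was 2.6 kcal/mol too high.

What do the partners pay to reach that point? The electronic distortion energy of partner A at B3LYP-D3(BJ)/def2-SVP in the gas phase, 7.7 kcal/mol, and that of partner B, 7.8 kcal/mol, are about the same. Against this stands an electronic interaction energy of -13.7 kcal/mol between the two distorted partners at the transition state at B3LYP-D3(BJ)/def2-SVP in the gas phase. Across the step as a whole, the computed result is a -60.0 kcal/mol reaction energy between the minima at the two ends of the path, in enthalpy at ωB97X-D/def2-TZVP//B3LYP-D3(BJ)/def2-SVP in the gas phase.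

Next, take the geometry, one forming bond at a time. The optimised structure has a C3-C8 distance of 2.42 Å at the transition state. The forecast of 2.35 Å for C3-C8 was 0.07 Å too short, which counts as a hit. Now look at the other forming bond, where you find a C2-C5 distance of 2.46 Å. The forecast of 2.15 Å for C2-C5 was 0.31 Å too short. For scale, the path ends with a C3-C8 distance of 1.56 Å at the product end of the path and a C2-C5 distance of 1.54 Å.

Lengths are one measure, and electrons give you another. Here by bond order is meant the Wiberg bond order in the IAO basis, by charge the IAO charge, at B3LYP-D3(BJ)/def2-SVP. What happens at the two ends of partner A? C3 carries -0.39 e on C3 at the reactant end of the path, and then -0.28 e on C3 at the transition state. At the other end you read -0.38 e on C2 at the reactant end of the path, and then -0.33 e on C2 at the transition state.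

How far have the new bonds come? The bond order of C3-C8 at the transition state, 0.27, and that of C2-C5, 0.26, are about the same. C3-C8 has covered 28% of the way to its product bond order at the transition state, and C2-C5 has covered 27% of the way to its product bond order. At the transition state, C3-C8 and C2-C5 are about equally far along. And the old bonds of the two partners? In the same structure you see a C3-N1 bond order of 1.35 at the transition state and a C8-C5 bond order of 1.58. On average the two forming bonds stand at 27% of their change in bond order.

Where on the path does that put the saddle point? The blind forecast that the transition state would be early holds: the transition state is early.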